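In `CC(C)/[CH:8]=[S+:2]/[O-:6].FC(F)(F)OC[C:3]#[CH:5]>>CC(C)[C@H:8]1[S:2][O:6][C:3](COC(F)(F)F)=[CH:5]1`, C8 carries an isopropyl group and one hydrogen and is doubly bonded to S2, and S2 in turn bears O6; as drawn, S2 holds a formal positive charge and O6 a formal negative charge. On the other side, C5 is the terminal carbon of the triple bond and carries one hydrogen, while C3 carries a methylene group whose oxygen leads on to a trifluoromethyl group. Partner A is `CC(C)/[CH:8]=[S+:2]/[O-:6]`, which bears S2, O6 and C8, and partner B is `[CH:5]#[C:3]COC(F)(F)F`, which bears C3 and C5. As drawn, from left to right, this step is a 1,3-dipolar cycloaddition of a sulfine (a thiocarbonyl oxide) to an alkyne. This sulfine has two forms, and this step starts from the one with the larger group on carbon across from the oxygen; its barrier and reaction energy count from that form alone. The two ends of partner A that take up new bonds are C8 and O6, with S2 between them, and the two atoms of partner B that do so are C5 and C3. Two bonds form, C8-C5 and O6-C3, and the atoms C8, S2, O6, C3 and C5 close into a five-membered ring. In that ring, C8-S2 drops to a single bond and C5-C3 drops to a double bond. The isopropyl group and the hydrogen stay on C8, and the methylene side chain stays on C3. Several things are open. Does the path pass through an intermediate, or does it lead straight from the two molecules to the ring? Does charge pass from one partner to the other? How high is the barrier, and where does the step end?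

The path runs in one stage. The optimised structure has C8-C5 at 2.13 Å and O6-C3 at 2.27 Å at the transition state. The finished ring has C8-C5 at 1.51 Å at the product end of the path and O6-C3 at 1.36 Å. By bond order is meant the Wiberg bond order in the IAO basis, by charge the IAO charge, at B3LYP-D3(BJ)/def2-SVP. How far has each new bond come, and which one changes ahead of the other? The bond order of C8-C5 at the transition state, 0.38, is larger than that of O6-C3, 0.24. C8-C5 stands at 37% of its change in bond order at the transition state, and O6-C3 stands at 22% of its change in bond order. Along the path C8-C5 changes before O6-C3. The bonds already present in the two molecules come out with a bond order of 1.32 for C8-S2 at the transition state, a bond order of 2.48 for C5-C3 and a bond order of 1.16 for S2-O6. Where on the path does this structure lie? The two forming bonds have made 30% of their change in bond order on average, and this is an early transition state. The partners carry a net charge of -0.02 e on partner A at the transition state and a net charge of 0.02 e on partner B at the transition state.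

The height of the barrier comes next. The level is B3LYP-D3(BJ)/def2-TZVP//B3LYP-D3(BJ)/def2-SVP in the gas phase, the energies are given in electronic energy and a barrier is counted from the separated molecules, unless something else is named. In the calculation, on the geometries optimised at B3LYP-D3(BJ)/def2-SVP, the saddle point's and those of the minima on both sides, the barrier in electronic energy above the separated molecules in the gas phase comes to 7.0 kcal/mol at B3LYP-D3(BJ)/def2-SVP, 17.8 kcal/mol at M06-2X/def2-TZVP, 17.7 kcal/mol at ωB97M-V/def2-TZVP, 12.1 kcal/mol at ωB97X-D/def2-SVP and 15.1 kcal/mol at B3LYP-D3(BJ)/def2-TZVP. What does a continuum medium do to this barrier? At B3LYP-D3(BJ)/def2-SVP, in electronic energy, the SMD (solvation model based on density) continuum model of toluene in place of the gas phase raises the barrier, counted from the separated molecules, by 1.5 kcal/mol. For the second medium, at B3LYP-D3(BJ)/def2-SVP, in electronic energy, the SMD (solvation model based on density) continuum model of acetonitrile in place of the gas phase raises the barrier, counted from the separated molecules, by 2.8 kcal/mol. The step closes with a -48.7 kcal/mol reaction energy between the separate, relaxed molecules of the two sides, in electronic energy at B3LYP-D3(BJ)/def2-TZVP//B3LYP-D3(BJ)/def2-SVP in the gas phase.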